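A: Begin with the drawn structures. The methyl member is `C=[C:2](/[C:4](N)=[N:8]/C)[CH2:1]C` and it gives `C=[C:2]=[C:4](N)[N:8](C)[CH2:1]C`. C1 is a saturated carbon attached to C2, and C2 also bears a terminal methylene group. C4 carries an amino group and is double-bonded to N8, which has a methyl group of its own.

B: Which bonds change between reactant and product?

A: C1-N8 forms and C1-C2 breaks. As drawn, C4-C2 rises to a double bond and C4-N8 drops to a single bond. At the transition state the reacting atoms form a ring of four atoms.

B: And the other member?

A: The hydrogen member is `C=[C:2](/[C:4](N)=[N:8]/C)[CH3:1]`, giving `C=[C:2]=[C:4](N)[N:8](C)[CH3:1]`. The one change sits on C1 itself, the atom that gives up one bond and takes on another. In the methyl member C1 bears a methyl group where the hydrogen member has a hydrogen.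

B: What would one expect from the structures alone?

A: The forecaster pictured C1 as only weakly bound to both C2 and N8 at the saddle point. It reasoned that C1 would carry some positive character there, and that the rest of the molecule would take the matching negative charge. The forecaster argued that an added alkyl group on C1 should stabilise such a carbon. It thought that the added group would also need some room but that this should matter little. The forecaster expected the methyl member to have the lower barrier, by a small but clear margin.

B: Conventions before any energy, please.

A: For everything below, the level is B3LYP-D3/TZVP in the gas phase and the energies are given in electronic energy, unless something else is named; a barrier is counted from the reactant as the data set optimised it on its own. The energies are the RGD1 data set's own, at B3LYP-D3/TZVP; the set assigned each saddle point to its reaction with a trained classifier and reports no path followed from any of them at a DFT level; bond orders and charges are ours, at B3LYP-D3(BJ)/def2-SVP on the data set's geometries.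

B: Which member, then?

A: On the two barriers: the blind forecast that the methyl member would have the lower barrier holds: the barrier in electronic energy at B3LYP-D3/TZVP in the gas phase (above the reactant as the data set optimised it on its own) for the hydrogen member, 96.0 kcal/mol, is higher than that for the methyl member, 94.9 kcal/mol.

B: How wide is the gap?

A: In the calculation, the barrier in electronic energy at B3LYP-D3/TZVP in the gas phase (above the reactant as the data set optimised it on its own) of the methyl member lies 1.1 kcal/mol below that of the hydrogen member. The blind forecast of 2.0 kcal/mol for the gap by which the methyl member would lie below the other, both barriers taken in electronic energy at B3LYP-D3/TZVP in the gas phase (above the reactant as the data set optimised it on its own), came out 0.9 kcal/mol too large, which counts as a hit.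

B: Now the two saddle points. What do you mean by bond order?

A: Throughout, by bond order is meant the Wiberg bond order in the IAO basis, at B3LYP-D3(BJ)/def2-SVP on the data set's geometries. The varied group stands on C1. Both bonds to ask about hold that atom, C1-C2 and C1-N8. For them, the two members are about the same in the mean share of their change in bond order that the two forming and breaking bonds have made, the share of its change in bond order that C1-N8 has made and the share of its change in bond order that C1-C2 has made, all at the transition state.

B: Within the methyl member, how do these bonds compare?

A: There, at the transition state of the methyl member, C1-N8 is less advanced than C1-C2.

B: How evenly do the four bonds change?

A: Here the members differ: the synchronicity at the transition state of the hydrogen member, 0.88, is larger than that at the transition state of the methyl member, 0.81.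

B: And the position of the saddle point?

A: By the computed bond orders, the transition state is central in both members.

B: What about the energy of the product side?

A: For the whole step, the reaction energy in electronic energy at B3LYP-D3/TZVP in the gas phase (between the molecules of the two sides, each as the data set optimised it on its own) for the hydrogen member, 31.8 kcal/mol, and that for the methyl member, 31.1 kcal/mol, are about the same.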